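Given `Cc1cc(F)c[n:5]c1.CC(C)[C:8](=[O:1])[O:9][OH:6]>>Cc1cc(F)c[n+:5]([O-:6])c1.CC(C)[C:8]([OH:1])=[O:9]`, which bonds change in this step, and how high is its barrier?

Two bonds form here, N5-O6 and H6-O1, and two break, O6-H6 and O6-O9. The step drawn here, read from left to right, is an oxidation of a pyridine at nitrogen to its N-oxide by a peracid.

The pyridine, `Cc1c[n:5]cc(F)c1`, is a six-membered ring with one nitrogen. That nitrogen is N5, and it carries no hydrogen, no substituent and no formal charge. Each of the two ring carbons next to N5 bears a hydrogen. Beyond them stand the carbon with the methyl group on one side and the carbon with the fluorine on the other, and between those two lies one further ring carbon bearing hydrogen.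

The peracid, `CC(C)[C:8](=[O:1])[O:9][OH:6]`, has an isopropyl group on C8. C8 also carries O1 by a double bond and O9 by a single bond. O9 is joined to O6, and O6 bears H6.

O6 is the oxygen that passes to the ring nitrogen, and H6 passes to O1. C8-O1 drops to a single bond, and O9-C8 rises to a double bond.

What is new in `Cc1cc(F)c[n+:5]([O-:6])c1` is the oxygen on the ring nitrogen, with a formal plus charge on N5 and a formal minus charge on O6. The second product, `CC(C)[C:8](=[O:9])[OH:1]`, is a carboxylic acid, with the former H6 now on O1 and O9 as the carbonyl oxygen on C8.

Electronic energies in the gas phase, barriers from the separated molecules; both levels on geometries from B3LYP-D3(BJ)/def2-SVP. This step's barrier reads 16.1 kcal/mol at B3LYP/def2-SVP and 13.2 kcal/mol at B3LYP-D3(BJ)/def2-SVP, a move by -2.9 kcal/mol. In its class the 58 steps computed alike have a median move of -2.9 kcal/mol; between -5.2 kcal/mol and -2.7 kcal/mol fall eight of ten moves: this step lies inside that span. Take the barrier at B3LYP/def2-SVP of a next step computed alike and add the median of its class; the barrier at B3LYP-D3(BJ)/def2-SVP should lie within 2.3 kcal/mol of that: among the steps counted the allowance covered eight of ten or more. This step's own barriers, 16.1 kcal/mol at B3LYP/def2-SVP and 13.2 kcal/mol at B3LYP-D3(BJ)/def2-SVP, differ by 2.9 kcal/mol; counting the median in, the sum is 13.2 kcal/mol, the distance 0.0 kcal/mol: within the allowance. The 58 steps counted do not include this step. B3LYP-D3(BJ)/def2-SVP puts this step's barrier too low: on the same geometries ωB97M-V/def2-TZVP gives 24.0 kcal/mol.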